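Which bonds change in `C[C:3](=[O:6])[SiH2:1]c1ccccn1>>C[C:3][O:6][SiH2:1]c1ccccn1`, and how high is the barrier of this step?

Si1-O6 has to form and Si1-C3 has to break. As drawn, from left to right, this step is a 1,2-shift of silicon from carbon to oxygen in an acylsilane. Let us read the reactant, `C[C:3](=[O:6])[SiH2:1]c1ccccn1`, atom by atom. C3 is the carbonyl carbon of an acetyl group: it carries a methyl group, it is double-bonded to O6, and it is singly bonded to Si1. O6 is a terminal oxygen, and that double bond is its one connection. Si1 has four single bonds: one to C3, two to hydrogens, and one to a carbon of a pyridine ring. That ring has six members, five carbons and one nitrogen, and the ring carbon attached to silicon is the direct neighbour of the ring nitrogen. None of the ring atoms carries a label, and neither do the methyl group or the hydrogens on silicon. Si1 and O6 both stand on C3, two bonds apart along the chain of labelled atoms.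

In the product, `C[C:3][O:6][SiH2:1]c1ccccn1`, Si1-O6 is the new bond, and C3-O6 drops to a single bond. O6 now bears C3 and Si1. C3 now bears the methyl group and O6, two bonds as drawn, with no hydrogen on it. Si1 keeps its two hydrogens and the pyridine ring, and its fourth partner is now oxygen in place of carbon.

Electronic energies in the gas phase, barriers from the reactant at its lowest located minimum; both levels on geometries from B3LYP-D3(BJ)/def2-SVP. This step's barrier is 35.9 kcal/mol at B3LYP-D3(BJ)/def2-SVP and 28.3 kcal/mol at ωB97M-V/def2-TZVP: it moves by -7.6 kcal/mol. Of its class 77 steps are computed alike: for them that move has a median of -7.0 kcal/mol, and eight of ten lie between -7.7 kcal/mol and -6.7 kcal/mol: this step lies inside that span. The barrier at B3LYP-D3(BJ)/def2-SVP with the class's median added came within 0.7 kcal/mol of the barrier at ωB97M-V/def2-TZVP in eight of ten or more of these steps: allow for as much on a next step of the class. On this step itself 35.9 kcal/mol with the median added gives 28.9 kcal/mol, 0.6 kcal/mol from the 28.3 kcal/mol at ωB97M-V/def2-TZVP: within that allowance; taken as it is, the barrier at B3LYP-D3(BJ)/def2-SVP misses that at ωB97M-V/def2-TZVP by 7.6 kcal/mol; this step is itself among the 77 steps counted.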